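In `C[C:4](=[CH2:6])/[C:1](C)=[CH:9]\[CH3:5]>>C/[C:4]([CH3:6])=[C:1](\C)[CH:9]=[CH2:5]`, the bond to be made is H5-C6 and the bond to be broken is H5-C5. H5 starts on C5, the methyl carbon attached to C9, and ends on C6, the methylene end attached to C4.

What happens to the carbon chain between those two ends? The chain runs C5, C9, C1, C4, C6, and C1 and C4 each carry a methyl group on both sides of the arrow. C9-C1 drops to a single bond, and so does C4-C6. C5-C9 rises to a double bond, and so does C1-C4. In the drawn product, C5 is a methylene end and C6 is a methyl carbon.

The step drawn here, read from left to right, is a [1,5]-sigmatropic hydrogen shift.

Where do the structures come from? The saddle point and the minima on both sides were optimised at B3LYP-D3(BJ)/def2-SVP in the gas phase. Every other level below is a single point on those geometries. That leaves three open questions. How high is the barrier at each level? How far apart do the two minima lie? How far does each single-point barrier stand from the one at the geometry's own level?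

Start with the barrier, which needs a convention. Unless the sentence names something else, read every energy as electronic energy at B3LYP-D3(BJ)/def2-SVP in the gas phase and every barrier as measured from the minimum at the reactant end of the path. On the geometry's own level, the calculation gives a 34.0 kcal/mol barrier in electronic energy above the minimum at the reactant end of the path at B3LYP-D3(BJ)/def2-SVP in the gas phase.

Take next the level whose name opens like the geometry's own, then the two whose names end in one shared basis set. The level that opens alike yields a 36.4 kcal/mol barrier in electronic energy above the minimum at the reactant end of the path at B3LYP/6-31G(d)//B3LYP-D3(BJ)/def2-SVP in the gas phase. The first of the pair yields a 38.3 kcal/mol barrier in electronic energy above the minimum at the reactant end of the path at M06-2X/6-311+G(d,p)//B3LYP-D3(BJ)/def2-SVP in the gas phase. The second of the pair yields a 38.2 kcal/mol barrier in electronic energy above the minimum at the reactant end of the path at ωB97X-D/6-311+G(d,p)//B3LYP-D3(BJ)/def2-SVP in the gas phase.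

Now the two ends of the path, `C=C(C)/C(C)=C\C` and `C=CC(C)=C(C)C`: how far apart do they lie? The geometry's own level gives a 1.9 kcal/mol reaction energy in electronic energy between the minima at the two ends of the path at B3LYP-D3(BJ)/def2-SVP in the gas phase. The level that opens alike gives a 2.0 kcal/mol reaction energy in electronic energy between the minima at the two ends of the path at B3LYP/6-31G(d)//B3LYP-D3(BJ)/def2-SVP in the gas phase. The first of the pair gives a 2.3 kcal/mol reaction energy in electronic energy between the minima at the two ends of the path at M06-2X/6-311+G(d,p)//B3LYP-D3(BJ)/def2-SVP in the gas phase. The second of the pair gives a 2.4 kcal/mol reaction energy in electronic energy between the minima at the two ends of the path at ωB97X-D/6-311+G(d,p)//B3LYP-D3(BJ)/def2-SVP in the gas phase.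

What remains is the distance of each single-point barrier from the barrier at the geometry's own level. Going from B3LYP-D3(BJ)/def2-SVP to B3LYP/6-31G(d)//B3LYP-D3(BJ)/def2-SVP, in electronic energy in the gas phase, raises the barrier, counted from the minimum at the reactant end of the path, by 2.4 kcal/mol. For the first of the pair, going from B3LYP-D3(BJ)/def2-SVP to M06-2X/6-311+G(d,p)//B3LYP-D3(BJ)/def2-SVP, in electronic energy in the gas phase, raises the barrier, counted from the minimum at the reactant end of the path, by 4.3 kcal/mol. For the second of the pair, going from B3LYP-D3(BJ)/def2-SVP to ωB97X-D/6-311+G(d,p)//B3LYP-D3(BJ)/def2-SVP, in electronic energy in the gas phase, raises the barrier, counted from the minimum at the reactant end of the path, by 4.2 kcal/mol.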